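Question: for the ring closure `C[C:3](=[C:8]=O)/[CH:5]=[CH:9]\O>>C[C:3]1=[CH:5][C@@H:9](O)[C:8]1=O`, what did a forecast made from the structures alone say about the barrier, the forming bond and the position of the transition state, and what does the calculation give?

The forecaster could see the two drawn structures, the list of changing bonds, and the method and medium to be used. It could see no energy, no distance and no bond order from the calculation. The open chain `C[C:3](=[C:8]=O)/[CH:5]=[CH:9]\O` carries a methyl group on C3, a cumulated carbon-oxygen unit at C8, and a hydroxy group on the terminal carbon C9. In the product `C[C:3]1=[CH:5][C@@H:9](O)[C:8]1=O` the atoms C3, C5, C9 and C8 make up a ring of four. The one new sigma bond is C9-C8, which forms. In the drawings C3-C8 drops to a single bond, C3-C5 rises to a double bond, and C9-C5 drops to a single bond.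

The forecaster pictured a four-electron ring closure with the two ends turning in the same sense. The forecaster reasoned that the hydroxy group makes C9 a nucleophilic end (a mistake, since that group makes the far enol carbon, C5, the nucleophilic one) and that C8 is an electrophilic carbon. From that premise it reasoned that a polar bond formation of this kind should bring the barrier below that of an unsubstituted chain. The forecaster argued that the same hydroxy group would also stabilize the open reactant through the conjugated chain, and that the methyl group would add some resistance to the folding. On balance the barrier was expected to lie somewhat below the usual value for closures of this type. For the forming bond the forecaster assumed the distance that it held to be normal for such closures. The forecaster judged that the polar, assisted bond formation it had assumed should put the transition state midway between chain and ring.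

Now the calculation. In the transition state the reacting atoms form a ring of four atoms, and the path has a single stage. The motion across the saddle point has a single imaginary frequency of 686i cm-1. The calculation gives C9-C8 measuring 2.11 Å at the transition state, to be set beside C9-C8 measuring 1.57 Å at the product end of the path.

How far have the bonds changed at that point? On the conventions, the charges are IAO charges and the bond orders are of Wiberg's kind, in the IAO basis, at B3LYP-D3(BJ)/def2-SVP. The calculation gives a bond order of 0.41 for C9-C8 at the transition state, and C9-C8 has made 42% of its change in bond order. Around the rest of the ring it gives a bond order of 1.33 for C3-C8, a bond order of 1.37 for C3-C5 and a bond order of 1.32 for C9-C5.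

What do the charges on the two ends of the new bond look like? The open chain has C8 with a charge of 0.42 e at the reactant end of the path and C9 with a charge of 0.03 e. The saddle point has C8 with a charge of 0.37 e at the transition state and C9 with a charge of -0.01 e.

How high is the climb? For the energies, barriers are counted from the minimum at the reactant end of the path; unless something else is named they are given in electronic energy, in the gas phase, at ωB97M-V/def2-TZVP//B3LYP-D3(BJ)/def2-SVP. The calculation gives a 39.2 kcal/mol barrier in electronic energy above the minimum at the reactant end of the path at ωB97M-V/def2-TZVP//B3LYP-D3(BJ)/def2-SVP in the gas phase. Across the whole step it gives a reaction energy of 0.8 kcal/mol in electronic energy between the minima at the two ends of the path at ωB97M-V/def2-TZVP//B3LYP-D3(BJ)/def2-SVP in the gas phase.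

The verdicts come item by item. On the forming bond: the blind forecast of 2.15 Å for C9-C8 at the transition state came out 0.04 Å too long, which counts as a hit. On the place of the saddle point along the path: the blind forecast that the transition state would be central holds: this is a central transition state. On the height: the blind forecast of 22.0 kcal/mol for the barrier in electronic energy above the minimum at the reactant end of the path at ωB97M-V/def2-TZVP//B3LYP-D3(BJ)/def2-SVP in the gas phase came out 17.2 kcal/mol too low.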